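I begin with the drawing and nothing else: `C[S:1]Cc1ccccc1.C[C:9](=[O:8])[O:4][OH:5]>>C[S@@:1](Cc1ccccc1)=[O:5].C[C:9]([OH:8])=[O:4]`.

The forecaster thought of S1 and its lone pairs. It reasoned that the methyl group and the benzyl group would make S1 a good nucleophile. The forecaster pictured S1 attacking O5 while H5 was handed over to O8. It argued that the acetyl group would make O5 electrophilic. The forecaster reasoned that turning a sulfide into a sulfoxide would be strongly exothermic. It concluded that the transition state should be early. The forecaster expected a moderately stretched O5-O4 bond at that point. It expected H5 to sit close to O5 there as well. The forecaster argued that a good nucleophile should keep the electronic barrier down. It expected the lost translational and rotational freedom to add to the free-energy barrier counted from separated molecules.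

I put that aside and commit to the step itself. The step drawn here, read from left to right, is an oxidation of a sulfide or thiophene at sulfur by a peracid. The barrier is computed for the neutral sulfide and the neutral peracid in the gas phase, so it gives no rate, and this step alone does not show how a sulfide compares with its sulfoxide. Partner A is `C[S:1]Cc1ccccc1`, which bears S1, and partner B is `C[C:9](=[O:8])[O:4][OH:5]`, which bears O4, O5, H5, O8 and C9.

I read the drawing once more. S1 carries a methyl group and a benzyl group. In the peracid the chain runs from C9 through O4 to O5, and O5 carries H5. O8 is the carbonyl oxygen on C9. Four bonds are marked. S1-O5 and H5-O8 form. O5-H5 and O5-O4 break. Meanwhile O4-C9 rises to a double bond and C9-O8 drops to a single bond.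

Which partner gives electrons to which? I check the frontier orbitals. The gap from the HOMO of partner B to the LUMO of partner A at B3LYP-D3(BJ)/def2-SVP, 7.3 eV, is larger than the gap from the HOMO of partner A to the LUMO of partner B at B3LYP-D3(BJ)/def2-SVP, 5.5 eV. That settles the direction I will follow.

Now the peroxide bond, the one that must give way. I start from O5-O4 at 1.43 Å at the reactant end of the path. The optimised saddle structure then has O5-O4 at 1.82 Å at the transition state. The forecast of 1.85 Å for O5-O4 turned out 0.03 Å too long, which counts as a hit.

Next the bond to hydrogen. I start again at the beginning of the path, with O5-H5 at 0.99 Å at the reactant end of the path. The calculation then has O5-H5 at 1.00 Å at the transition state. The forecast of 1.02 Å for O5-H5 turned out 0.02 Å too long, which counts as a hit.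

Now the two new bonds. For sulfur and oxygen I write down S1-O5 at 2.16 Å and S1-O5 at 1.53 Å at the product end of the path. For the carbonyl oxygen and hydrogen I write down H5-O8 at 1.69 Å at the transition state and H5-O8 at 1.01 Å at the product end of the path.

Distances alone give me no common scale. I need a second measure. Charges are IAO charges and bond orders are Wiberg bond orders in the IAO basis, at B3LYP-D3(BJ)/def2-SVP. I take the breaking pair. The bond order of O5-O4 at the transition state, 0.51, is smaller than that of O5-H5, 0.73. I take the forming pair. The bond order of S1-O5 at the transition state, 0.44, is larger than that of H5-O8, 0.13. Around C9 I find an O4-C9 bond order of 1.33 at the transition state and a C9-O8 bond order of 1.57.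

How far has each bond come? S1-O5 has made 37% of its change in bond order, and O5-O4 has made 47% of its change in bond order. On the hydrogen side, H5-O8 has made 12% of its change in bond order, and O5-H5 has made 4% of its change in bond order. On average the four forming and breaking bonds stand at 25% of their change in bond order. The blind forecast that the transition state would be early holds: the saddle point is early.

What about the sequence? The path has a single stage. Within it, along the path S1-O5 changes before O5-H5. I note one pairing as well: along the path H5-O8 and O5-H5 change together.

Where does the charge go? Partner A has given up 0.43 e of charge at the transition state, and partner B has taken up 0.43 e of charge at the transition state. I check one atom on each side. Sulfur carries a charge of 0.10 e on S1 at the reactant end of the path and a charge of 0.40 e on S1 at the transition state. The departing oxygen carries a charge of -0.16 e on O4 at the reactant end of the path and a charge of -0.34 e on O4 at the transition state.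

Only the energies remain. Here the level is ωB97M-V/def2-TZVP//B3LYP-D3(BJ)/def2-SVP in the gas phase, energies are told in free energy (low modes after Grimme, 1 atm) and a barrier is measured from the separated molecules, save where something else is named. The two ends of the step are separated by a reaction energy that comes to -43.9 kcal/mol between the separate, relaxed molecules of the two sides, in free energy (low modes after Grimme, 1 atm) at ωB97M-V/def2-TZVP//B3LYP-D3(BJ)/def2-SVP in the gas phase. Last comes the climb.

Keeping the structures of the saddle point and of the minima on both sides as B3LYP-D3(BJ)/def2-SVP gave them, the barrier in free energy (low modes after Grimme, 1 atm) above the separated molecules in the gas phase is 16.0 kcal/mol at B3LYP-D3(BJ)/def2-SVP, 22.3 kcal/mol at B3LYP/6-31G(d), 31.5 kcal/mol at M06-2X/def2-TZVP, 28.0 kcal/mol at ωB97X-D/def2-TZVP and 28.2 kcal/mol at ωB97M-V/def2-TZVP. The blind forecast of 22.0 kcal/mol for the barrier in free energy (low modes after Grimme, 1 atm) above the separated molecules at ωB97M-V/def2-TZVP//B3LYP-D3(BJ)/def2-SVP in the gas phase turned out 6.2 kcal/mol too low.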